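How high is the barrier of the step `O=[C:5]=[CH:4]F.FC(F)(F)C=[C:3]=[O:9]>>O=[C:5]1[C@H:4](F)/[C:3](=C/C(F)(F)F)[O:9]1`, and how far does its value differ from level to level on one set of structures?

C4-C3 and C5-O9 are the two bonds that form, and no bond breaks outright: C4-C5 drops to a single bond and C3-O9 drops to a single bond. C3, C4, C5 and O9 make up a ring of four atoms in the product. Within that ring C4 carries the fluorine, and C3 keeps a double bond to the carbon that bears the trifluoromethyl group. As drawn, from left to right, this step is a [2+2] cycloaddition of two ketenes to a 4-alkylidene beta-lactone (the diketene type).

The saddle point and the minima on both sides were optimised at B3LYP-D3(BJ)/def2-SVP in gas phase, and each further level named below is a single point on those structures. Two questions stand open. How high does the saddle point lie above the separated molecules, and what energy lies between the two sides of the step? And what value does each further level assign to these two quantities?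

What follows is electronic energy at B3LYP-D3(BJ)/def2-SVP in the gas phase wherever nothing else is named, with each barrier counted from the separated molecules. The step carries a barrier in electronic energy above the separated molecules at B3LYP-D3(BJ)/def2-SVP in the gas phase that comes to 10.4 kcal/mol. Between its two sides the calculation finds a reaction energy in electronic energy between the separate, relaxed molecules of the two sides at B3LYP-D3(BJ)/def2-SVP in the gas phase that comes to -36.0 kcal/mol.

Take the functionals and basis sets one at a time. The next level keeps the basis set of the geometry's own level and lacks its dispersion term. What does it assign? The step now carries a barrier in electronic energy above the separated molecules at B3LYP/def2-SVP//B3LYP-D3(BJ)/def2-SVP in the gas phase that comes to 14.4 kcal/mol. Its two sides are separated by a reaction energy in electronic energy between the separate, relaxed molecules of the two sides at B3LYP/def2-SVP//B3LYP-D3(BJ)/def2-SVP in the gas phase that comes to -32.8 kcal/mol. In electronic energy in the gas phase, the change from B3LYP-D3(BJ)/def2-SVP to B3LYP/def2-SVP//B3LYP-D3(BJ)/def2-SVP raises the barrier, counted from the separated molecules, by 4.0 kcal/mol.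

The dispersion term returns and the basis set changes in the level after that. This calculation assigns the step a barrier in electronic energy above the separated molecules at B3LYP-D3(BJ)/6-31G(d)//B3LYP-D3(BJ)/def2-SVP in the gas phase that comes to 8.6 kcal/mol. For the two sides it yields a reaction energy in electronic energy between the separate, relaxed molecules of the two sides at B3LYP-D3(BJ)/6-31G(d)//B3LYP-D3(BJ)/def2-SVP in the gas phase that comes to -38.2 kcal/mol. In electronic energy in the gas phase, the change from B3LYP-D3(BJ)/def2-SVP to B3LYP-D3(BJ)/6-31G(d)//B3LYP-D3(BJ)/def2-SVP lowers the barrier, counted from the separated molecules, by 1.8 kcal/mol.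

Two further functionals share one basis set. Take the first of these two levels. Here the step has a barrier in electronic energy above the separated molecules at M06-2X/6-311+G(d,p)//B3LYP-D3(BJ)/def2-SVP in the gas phase that comes to 12.2 kcal/mol. Its two sides stand apart by a reaction energy in electronic energy between the separate, relaxed molecules of the two sides at M06-2X/6-311+G(d,p)//B3LYP-D3(BJ)/def2-SVP in the gas phase that comes to -34.5 kcal/mol. In electronic energy in the gas phase, the change from B3LYP-D3(BJ)/def2-SVP to M06-2X/6-311+G(d,p)//B3LYP-D3(BJ)/def2-SVP raises the barrier, counted from the separated molecules, by 1.8 kcal/mol.

Now the second of the two. On those geometries the calculation yields a barrier in electronic energy above the separated molecules at ωB97X-D/6-311+G(d,p)//B3LYP-D3(BJ)/def2-SVP in the gas phase that comes to 13.1 kcal/mol. Across the step there is a reaction energy in electronic energy between the separate, relaxed molecules of the two sides at ωB97X-D/6-311+G(d,p)//B3LYP-D3(BJ)/def2-SVP in the gas phase that comes to -35.0 kcal/mol. In electronic energy in the gas phase, the change from B3LYP-D3(BJ)/def2-SVP to ωB97X-D/6-311+G(d,p)//B3LYP-D3(BJ)/def2-SVP raises the barrier, counted from the separated molecules, by 2.6 kcal/mol.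

One level remains, with a functional and a basis set of its own. What does it assign to the same structures? The step has a barrier in electronic energy above the separated molecules at ωB97M-V/def2-TZVP//B3LYP-D3(BJ)/def2-SVP in the gas phase that comes to 12.3 kcal/mol. The two sides are separated by a reaction energy in electronic energy between the separate, relaxed molecules of the two sides at ωB97M-V/def2-TZVP//B3LYP-D3(BJ)/def2-SVP in the gas phase that comes to -36.4 kcal/mol. In electronic energy in the gas phase, the change from B3LYP-D3(BJ)/def2-SVP to ωB97M-V/def2-TZVP//B3LYP-D3(BJ)/def2-SVP raises the barrier, counted from the separated molecules, by 1.8 kcal/mol.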